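What sits on the reacting atoms? In `C[N:5]([CH2:4][CH:3]=[CH2:9])[C:6](C1CCC1)=[CH2:1]` the nitrogen N5 carries a methyl group, the allyl chain that runs C4, C3, C9, and the carbon C6. C6 in turn bears a cyclobutyl ring and is joined by a double bond to the methylene end C1.

Which bonds must change to reach `C/[N:5]=[C:6](/C1CCC1)[CH2:1][CH2:9][CH:3]=[CH2:4]`? C1-C9 forms and N5-C4 breaks. C6-N5 rises to a double bond, and C4-C3 rises to a double bond as well. C1-C6 drops to a single bond, and C3-C9 drops to a single bond. The six reacting atoms make up a ring at the transition state, and its shape is a chair.

How high would one put the climb from the structures alone? The forecaster reasoned that the lone pair on nitrogen makes C1 rich in electrons and C9 a willing partner. It expected the barrier, on those grounds, to lie below that of an all-carbon shift of the same kind.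

And the energy of the reaction? The forecaster thought that a carbon-carbon double bond is traded for a stronger carbon-nitrogen double bond. It also thought that the reactant is destabilised by its substituents and that this would be relieved in the imine. The lost conjugation of the lone pair with the alkene should take a little back, in the forecaster's view. A clearly downhill reaction was expected.

Which convention do the energies obey? For everything below, the level is ωB97M-V/def2-TZVP//B3LYP-D3(BJ)/def2-SVP in the gas phase and the energies are given in electronic energy, unless something else is named; a barrier is counted from the reactant at its lowest located minimum.

What does the climb come to? The calculation finds a barrier of 39.8 kcal/mol in electronic energy above the reactant at its lowest located minimum at ωB97M-V/def2-TZVP//B3LYP-D3(BJ)/def2-SVP in the gas phase. The blind forecast of 29.0 kcal/mol for the barrier in electronic energy above the reactant at its lowest located minimum at ωB97M-V/def2-TZVP//B3LYP-D3(BJ)/def2-SVP in the gas phase lies 10.8 kcal/mol under the calculated value.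

Where does the product side lie? The computed result is a -6.7 kcal/mol reaction energy in electronic energy between the separate, relaxed molecules of the two sides at ωB97M-V/def2-TZVP//B3LYP-D3(BJ)/def2-SVP in the gas phase. On this quantity, the blind forecast of -13.0 kcal/mol for the reaction energy in electronic energy between the separate, relaxed molecules of the two sides at ωB97M-V/def2-TZVP//B3LYP-D3(BJ)/def2-SVP in the gas phase lies 6.3 kcal/mol under the calculated value.

What if the count starts elsewhere? The same saddle point then has a barrier of 38.8 kcal/mol in electronic energy above the minimum at the reactant end of the path at ωB97M-V/def2-TZVP//B3LYP-D3(BJ)/def2-SVP in the gas phase.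

What do other levels make of the same geometries? Side by side, the barrier in electronic energy above the reactant at its lowest located minimum in the gas phase, always with the saddle point and the minima on both sides as optimised at B3LYP-D3(BJ)/def2-SVP, comes to 35.7 kcal/mol at B3LYP-D3(BJ)/def2-SVP, 38.8 kcal/mol at M06-2X/6-311+G(d,p), 42.7 kcal/mol at ωB97X-D/def2-SVP and 39.8 kcal/mol at ωB97M-V/def2-TZVP. Against the level of the geometry, set against B3LYP-D3(BJ)/def2-SVP, M06-2X/6-311+G(d,p)//B3LYP-D3(BJ)/def2-SVP raises the barrier, counted from the reactant at its lowest located minimum, by 3.1 kcal/mol, both in electronic energy in the gas phase. Likewise, set against B3LYP-D3(BJ)/def2-SVP, ωB97X-D/def2-SVP//B3LYP-D3(BJ)/def2-SVP raises the barrier, counted from the reactant at its lowest located minimum, by 7.0 kcal/mol, both in electronic energy in the gas phase.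

What does a surrounding medium do? For toluene, going from the gas phase to the SMD (solvation model based on density) continuum model of toluene at B3LYP-D3(BJ)/def2-SVP, in electronic energy, moves the barrier, counted from the reactant at its lowest located minimum, by 0.1 kcal/mol, which counts as about the same. For acetonitrile, going from the gas phase to the SMD (solvation model based on density) continuum model of acetonitrile at B3LYP-D3(BJ)/def2-SVP, in electronic energy, moves the barrier, counted from the reactant at its lowest located minimum, by 0.2 kcal/mol, which counts as about the same.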